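Which groups sit on the reacting atoms in `Clc1ccccc1[C:1]#[N+:6][O-:2].[CH:5]#[CH:3]>>Clc1ccccc1-[c:1]1[n:6][o:2][cH:3][cH:5]1`? C1 carries a benzene ring, and the ring carbon next to the point of attachment bears a chlorine. C1 is triple-bonded to N6, and N6 carries O2, so this partner has a formal plus charge on N6 and a formal minus charge on O2. The other partner is `[CH:5]#[CH:3]`, and each of C5 and C3 bears one hydrogen and nothing else.

Which bonds have to form? C1-C5 forms and O2-C3 forms. The product `Clc1ccccc1-c1ccon1` holds a ring of five atoms, with the chlorine-bearing benzene ring attached to it. The step drawn here, read from left to right, is a 1,3-dipolar cycloaddition of a nitrile oxide to an alkyne.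

How high should the climb be? The forecaster reasoned that this dipole would be highly reactive toward a simple alkyne. It expected a small energy gap between the partners. The forecaster expected little distortion of the two linear molecules. It thought the aryl group would raise the barrier slightly through conjugation. It thought the chlorine would make the dipole a little more electrophilic.

And what should the step release? The forecaster reasoned that two pi bonds would turn into two new sigma bonds. It expected a new aromatic ring in conjugation with the aryl group. It concluded that the reaction would be exothermic.

What height does the calculation give? Energies are given in electronic energy at ωB97M-V/def2-TZVP//B3LYP-D3(BJ)/def2-SVP in the gas phase and a barrier is counted from the separated molecules, unless something else is named. The calculation finds a 14.8 kcal/mol barrier above the separated molecules, in electronic energy at ωB97M-V/def2-TZVP//B3LYP-D3(BJ)/def2-SVP in the gas phase. On the height of the climb, the blind forecast of 13.0 kcal/mol for the barrier in electronic energy above the separated molecules at ωB97M-V/def2-TZVP//B3LYP-D3(BJ)/def2-SVP in the gas phase lies 1.8 kcal/mol under the calculated value and counts as a hit.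

From where else can the climb be counted? The two partners can also lie together as a complex, the minimum at the reactant end of the path. That starting point carries an 18.9 kcal/mol barrier above the complex of the two partners, in electronic energy at ωB97M-V/def2-TZVP//B3LYP-D3(BJ)/def2-SVP in the gas phase.

What do other levels make of the same saddle point? On the geometries optimised at B3LYP-D3(BJ)/def2-SVP, the saddle point's and those of the minima on both sides, the barrier in electronic energy above the separated molecules in the gas phase comes to 10.8 kcal/mol at B3LYP-D3(BJ)/def2-SVP, 16.3 kcal/mol at M06-2X/6-311+G(d,p), 15.9 kcal/mol at ωB97X-D/6-311+G(d,p), 14.6 kcal/mol at ωB97X-D/def2-SVP and 14.8 kcal/mol at ωB97M-V/def2-TZVP. Three comparisons then go back to the level of the geometry. Set against B3LYP-D3(BJ)/def2-SVP, M06-2X/6-311+G(d,p)//B3LYP-D3(BJ)/def2-SVP raises the barrier, counted from the separated molecules, by 5.5 kcal/mol; both barriers are in electronic energy in the gas phase. Set against B3LYP-D3(BJ)/def2-SVP, ωB97X-D/6-311+G(d,p)//B3LYP-D3(BJ)/def2-SVP raises the barrier, counted from the separated molecules, by 5.1 kcal/mol; both barriers are in electronic energy in the gas phase. Set against B3LYP-D3(BJ)/def2-SVP, ωB97X-D/def2-SVP//B3LYP-D3(BJ)/def2-SVP raises the barrier, counted from the separated molecules, by 3.8 kcal/mol; both barriers are in electronic energy in the gas phase.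

Where does the step lead? The path ends with a reaction energy that comes to -78.2 kcal/mol between the minima at the two ends of the path, in electronic energy at ωB97M-V/def2-TZVP//B3LYP-D3(BJ)/def2-SVP in the gas phase. The geometry's level gives a reaction energy that comes to -73.0 kcal/mol between the minima at the two ends of the path, in electronic energy at B3LYP-D3(BJ)/def2-SVP in the gas phase. The calculation also has a reaction energy that comes to -84.4 kcal/mol between the separate, relaxed molecules of the two sides, in electronic energy at ωB97M-V/def2-TZVP//B3LYP-D3(BJ)/def2-SVP in the gas phase. The blind forecast of -62.0 kcal/mol for the reaction energy in electronic energy between the separate, relaxed molecules of the two sides at ωB97M-V/def2-TZVP//B3LYP-D3(BJ)/def2-SVP in the gas phase lies 22.4 kcal/mol over the calculated value.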